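`[H]/[N:8]=[C:7](\CO)[CH:5](C)[NH2:6]`

The ring of six reacting atoms at the saddle point of this step, C5, N6, H6, N8, C7 and H5, is where the bonds change, and the step as drawn is `[H]/[N:8]=[C:7](\CO)[CH:5](C)[NH2:6]>>[H]/[N:6]=[C:5](\C)[CH:7](CO)[NH2:8]`. On the left of the arrow, N8 is double-bonded to C7, and C7 also carries a hydroxymethyl group. C5 holds a methyl group, H5 and the amino nitrogen N6, which bears H6. On the right, N6 is double-bonded to C5, which still holds its methyl group, while C7 holds the hydroxymethyl group, the former H5 and the amino nitrogen N8 with the former H6. Two hydrogens therefore change partners: H5 passes from C5 to C7, and H6 passes from N6 to N8. C5-H5 breaks and C7-H5 forms; N6-H6 breaks and N8-H6 forms. C5-N6 gains double-bond character and C7-N8 drops to a single bond.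

The saddle point and the minima on both sides were optimised at B3LYP-D3(BJ)/def2-SVP in gas phase, and each further level discussed here is a single point on those structures. Two questions remain open. How high is the barrier at the level that located these structures, and how far does that number differ at the other levels?

Throughout this discussion, energies are given in electronic energy at B3LYP-D3(BJ)/def2-SVP in the gas phase, unless something else is named, and a barrier is counted from the minimum at the reactant end of the path. For the geometry's own level, the calculation has a barrier of 42.7 kcal/mol in electronic energy above the minimum at the reactant end of the path at B3LYP-D3(BJ)/def2-SVP in the gas phase. The two ends of the step are separated by a reaction energy in electronic energy between the minima at the two ends of the path at B3LYP-D3(BJ)/def2-SVP in the gas phase that comes to -9.2 kcal/mol.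

On the same structures, the neighbouring level with the dispersion term taken away yields a barrier of 42.7 kcal/mol in electronic energy above the minimum at the reactant end of the path at B3LYP/def2-SVP//B3LYP-D3(BJ)/def2-SVP in the gas phase. What does the dispersion term do to this barrier? At B3LYP-D3(BJ)/def2-SVP, in electronic energy, the D3(BJ) dispersion term moves the barrier, counted from the minimum at the reactant end of the path, by 0.1 kcal/mol, which counts as about the same. The same single point also delivers a reaction energy in electronic energy between the minima at the two ends of the path at B3LYP/def2-SVP//B3LYP-D3(BJ)/def2-SVP in the gas phase that comes to -8.8 kcal/mol.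

Two further levels share one basis set, and their functionals differ. The first, M06-2X/def2-TZVP, assigns the step a barrier of 45.7 kcal/mol in electronic energy above the minimum at the reactant end of the path at M06-2X/def2-TZVP//B3LYP-D3(BJ)/def2-SVP in the gas phase. Its value for the two ends is a reaction energy in electronic energy between the minima at the two ends of the path at M06-2X/def2-TZVP//B3LYP-D3(BJ)/def2-SVP in the gas phase that comes to -8.3 kcal/mol. How far does this barrier lie from the one at the geometry's own level? Going from B3LYP-D3(BJ)/def2-SVP to M06-2X/def2-TZVP//B3LYP-D3(BJ)/def2-SVP, in electronic energy in the gas phase, raises the barrier, counted from the minimum at the reactant end of the path, by 3.1 kcal/mol.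

The second, ωB97M-V/def2-TZVP, assigns the step a barrier of 45.5 kcal/mol in electronic energy above the minimum at the reactant end of the path at ωB97M-V/def2-TZVP//B3LYP-D3(BJ)/def2-SVP in the gas phase. For the two ends it has a reaction energy in electronic energy between the minima at the two ends of the path at ωB97M-V/def2-TZVP//B3LYP-D3(BJ)/def2-SVP in the gas phase that comes to -8.3 kcal/mol. And the distance of this barrier from the geometry's own level? Going from B3LYP-D3(BJ)/def2-SVP to ωB97M-V/def2-TZVP//B3LYP-D3(BJ)/def2-SVP, in electronic energy in the gas phase, raises the barrier, counted from the minimum at the reactant end of the path, by 2.8 kcal/mol.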